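Look at the two molecules before anything else. The diene `[CH2:6]=[CH:7]/[CH:2]=[CH:4]/F` carries a fluorine on C4, one of its two ends; the other end, C6, is a plain methylene carbon. Its partner `O=C1CC[CH:9]=[C:5]1Br` is a five-membered ring ketone with a double bond C9-C5 inside the ring. What sits on that double bond? C5 bears the bromine and is joined directly to the carbonyl carbon, while C9 bears a hydrogen and continues into the methylene groups of the ring.

Now read the product, `O=C1CC[C@@H:9]2[CH2:6][CH:7]=[CH:2][C@H:4](F)[C@:5]12Br`. Two bonds form: C6-C9 is a new bond, and C4-C5 is a new bond as well. C6-C7 drops to a single bond, C2-C4 drops to a single bond and C9-C5 drops to a single bond, while C7-C2 rises to a double bond. The fluorinated carbon thus ends up next to the brominated one. At the saddle point the reacting atoms form a ring of six atoms, and the approach is endo. The saddle point and the minima on both sides were optimised at B3LYP-D3(BJ)/def2-SVP; every other level is a single point on those geometries.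

How high is the barrier, and how does its value depend on the level you name with it? You need a convention before any energy: energies are given in electronic energy at B3LYP-D3(BJ)/def2-SVP in the gas phase, unless something else is named, and a barrier is counted from the separated molecules.

Take the shifts one level at a time, beginning with the same functional name and the other basis set. Here, set against B3LYP-D3(BJ)/def2-SVP, B3LYP-D3(BJ)/def2-TZVP//B3LYP-D3(BJ)/def2-SVP raises the barrier, counted from the separated molecules, by 4.8 kcal/mol, both in electronic energy in the gas phase. What of the second functional name? For its first basis set, set against B3LYP-D3(BJ)/def2-SVP, M06-2X/6-31G(d)//B3LYP-D3(BJ)/def2-SVP raises the barrier, counted from the separated molecules, by 3.1 kcal/mol, both in electronic energy in the gas phase. For its second, set against B3LYP-D3(BJ)/def2-SVP, M06-2X/def2-TZVP//B3LYP-D3(BJ)/def2-SVP raises the barrier, counted from the separated molecules, by 7.0 kcal/mol, both in electronic energy in the gas phase. One level remains, and set against B3LYP-D3(BJ)/def2-SVP, ωB97M-V/def2-TZVP//B3LYP-D3(BJ)/def2-SVP raises the barrier, counted from the separated molecules, by 7.7 kcal/mol, both in electronic energy in the gas phase.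

You now have the differences; what are the barriers themselves, in that order of levels? In the calculation, with the saddle point and the minima on both sides kept as optimised at B3LYP-D3(BJ)/def2-SVP, the barrier in electronic energy above the separated molecules in the gas phase comes to 11.7 kcal/mol at B3LYP-D3(BJ)/def2-SVP, 16.5 kcal/mol at B3LYP-D3(BJ)/def2-TZVP, 14.8 kcal/mol at M06-2X/6-31G(d), 18.7 kcal/mol at M06-2X/def2-TZVP and 19.4 kcal/mol at ωB97M-V/def2-TZVP.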